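In the hydroxy ketone `C[C:3](=O)[CH2:7][CH2:2]C(C)(C)O`, the reacting carbons are C3, the carbonyl carbon, which also bears a methyl group, and the two methylene carbons C7 and C2 of the chain, with C2 bonded to a carbon that bears a hydroxyl group and two methyl groups. The step as drawn is `CC(C)(O)[CH2:2][CH2:7][C:3](C)=O>>C[CH:3]=O.CC(C)(O)[CH:2]=[CH2:7]`. The class of this step gathers steps that start from one molecule, drawn from two public data sets and recomputed alike, in each of which, as here, a carbon-hydrogen bond forms, a carbon-carbon bond breaks, a carbon-hydrogen bond breaks and a carbon-carbon single bond becomes a double bond. In the steps of one class the same bonds change and the same ones share an atom; the members have at most 10 non-hydrogen atoms. In the chain, C7 stands between C2 and C3, and H2 is one of the two hydrogens on C2. The C2-H2 bond breaks and the C3-H2 bond forms, which places H2 on a carbon two bonds away from its starting point. The C7-C3 bond breaks, and this parts the chain into two molecules. C2-C7 rises to a double bond. At the saddle point the reacting atoms C2, C7, C3 and H2 form a ring of four atoms. In the aldehyde `C[CH:3]=O`, C3 now bears the former H2 in place of C7. In the alkenyl alcohol `[CH2:7]=[CH:2]C(C)(C)O`, the new double bond joins C2, now with one hydrogen, to C7, with two. Gas phase, electronic energies, barriers from the minimum at the reactant end of the path; the geometries come from B3LYP-D3(BJ)/def2-SVP. At B3LYP/def2-SVP this step's barrier is 79.7 kcal/mol, at B3LYP-D3(BJ)/def2-SVP 80.2 kcal/mol: a move by +0.5 kcal/mol. In its class, 309 steps computed alike, the same change comes to -0.2 kcal/mol in the median and to between -0.6 kcal/mol and +0.3 kcal/mol in eight of ten: this step lies over the upper end of that span. A small median move, -0.2 kcal/mol: the allowance is what to mind; for a next step of this class computed alike, add the class's median to its barrier at B3LYP/def2-SVP and allow 0.5 kcal/mol either way for the barrier at B3LYP-D3(BJ)/def2-SVP: in the class itself that held for eight of ten or more of the steps. Taken as it is, this step's barrier at B3LYP/def2-SVP misses the one at B3LYP-D3(BJ)/def2-SVP by 0.5 kcal/mol; the sum with the median, 79.5 kcal/mol, is 0.7 kcal/mol off, outside the allowance; for this one step adding the median widens the miss. This step belongs to the 309 steps counted.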